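The ring in which the bonds change, at the saddle point of `FC(F)(F)[C@@H:1]([CH:6]=[CH2:3])[CH2:4][C:5](c1ccccc1)=[CH2:7]>>FC(F)(F)/[CH:1]=[CH:6]/[CH2:3][CH2:7][C:5](c1ccccc1)=[CH2:4]`, has six atoms, C1, C6, C3, C7, C5 and C4, and the transition state has the shape of a boat. Now read the drawing as somebody planning a route. On the left, C1 carries a hydrogen and the trifluoromethyl group. It is also bonded to C6, which has a double bond to the methylene carbon C3, and to the methylene carbon C4. C4 is bonded to C5, which carries the phenyl group and a double bond to the methylene carbon C7. The new bond is C3-C7, and C1-C4 breaks. C6-C1 rises to a double bond, and C4-C5 rises to a double bond. C3-C6 drops to a single bond, and C5-C7 drops to a single bond. On the right, the trifluoromethyl group stands on a double-bond carbon at one end of the chain, and the phenyl group stands on C5 at the other end, where C4 is now the methylene partner of the double bond.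

The step drawn here, read from left to right, is a Cope rearrangement.

Anyone planning a route asks two things of this step. How high is the barrier, and where does the product lie against the starting material? A third question comes with any figure taken from a paper: how far do those two numbers differ from one level to another? The saddle point and the minima on both sides were optimised at B3LYP-D3(BJ)/def2-SVP, and every other level here is a single point on those structures.

First, the convention: unless something else is named, an energy here is an electronic energy at B3LYP-D3(BJ)/def2-SVP in the gas phase, and a barrier is counted from the reactant at its lowest located minimum. On that footing, the calculation gives the step a barrier in electronic energy above the reactant at its lowest located minimum at B3LYP-D3(BJ)/def2-SVP in the gas phase that comes to 37.6 kcal/mol. For the two sides of the arrow, it gives a reaction energy in electronic energy between the separate, relaxed molecules of the two sides at B3LYP-D3(BJ)/def2-SVP in the gas phase that comes to -0.2 kcal/mol.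

Taken again on those same structures, the step has a barrier in electronic energy above the reactant at its lowest located minimum at M06-2X/def2-TZVP//B3LYP-D3(BJ)/def2-SVP in the gas phase that comes to 42.8 kcal/mol. The two sides of the arrow stand at a reaction energy in electronic energy between the separate, relaxed molecules of the two sides at M06-2X/def2-TZVP//B3LYP-D3(BJ)/def2-SVP in the gas phase that comes to 0.4 kcal/mol. Going from B3LYP-D3(BJ)/def2-SVP to M06-2X/def2-TZVP//B3LYP-D3(BJ)/def2-SVP, in electronic energy in the gas phase, raises the barrier, counted from the reactant at its lowest located minimum, by 5.2 kcal/mol.

Next, the step has a barrier in electronic energy above the reactant at its lowest located minimum at PBE0-D3(BJ)/def2-TZVP//B3LYP-D3(BJ)/def2-SVP in the gas phase that comes to 39.6 kcal/mol. Starting material and product are separated by a reaction energy in electronic energy between the separate, relaxed molecules of the two sides at PBE0-D3(BJ)/def2-TZVP//B3LYP-D3(BJ)/def2-SVP in the gas phase that comes to -0.5 kcal/mol. Going from B3LYP-D3(BJ)/def2-SVP to PBE0-D3(BJ)/def2-TZVP//B3LYP-D3(BJ)/def2-SVP, in electronic energy in the gas phase, raises the barrier, counted from the reactant at its lowest located minimum, by 2.0 kcal/mol.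

Finally, the calculation arrives at a barrier in electronic energy above the reactant at its lowest located minimum at ωB97X-D/def2-TZVP//B3LYP-D3(BJ)/def2-SVP in the gas phase that comes to 45.1 kcal/mol. For the two sides, there is a reaction energy in electronic energy between the separate, relaxed molecules of the two sides at ωB97X-D/def2-TZVP//B3LYP-D3(BJ)/def2-SVP in the gas phase that comes to -0.3 kcal/mol. Going from B3LYP-D3(BJ)/def2-SVP to ωB97X-D/def2-TZVP//B3LYP-D3(BJ)/def2-SVP, in electronic energy in the gas phase, raises the barrier, counted from the reactant at its lowest located minimum, by 7.5 kcal/mol.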